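A: Let us read the drawing, `C[C:1](C)=[NH+:4][CH-:9]O[CH2:8]C>>C[CH:1](C)[NH:4][CH:9]1O[CH:8]1C`. C1 carries two methyl groups and is drawn with a double bond to N4, which bears a hydrogen and the formal positive charge. C9 bears the formal negative charge and sits between N4 and the ether oxygen. On the other side of that oxygen stands C8, with a methyl group and H8.

B: And the product, `CC(C)NC1OC1C`?

A: C9-C8 forms, so a three-membered ring of C9, the oxygen and C8 closes. C8-H8 breaks and C1-H8 forms. C1-N4 drops to a single bond, and both formal charges are gone.

B: Which atoms make up the reacting ring?

A: C1, N4, C9, C8 and H8, a ring of five atoms.

B: What would one expect from the structures alone?

A: The forecaster reasoned that H8 would go over as a hydride-like unit toward C1 while C9 attacks C8. It thought that transfers of this type should run ahead of a carbon-carbon closure that has to bend into a small ring. It therefore expected C8-H8 to be clearly stretched, and it expected C9-C8 to be still long.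

B: And on the height of the barrier?

A: The forecaster argued that the two methyl groups on C1 would hamper the approach of H8. It thought that closing the small ring should be costly. It also judged the charged reactant to be high in energy, which it thought would offset part of that cost.

B: Then the geometry. How long are the three bonds at the saddle point?

A: The calculation gives 2.00 Å for C9-C8 and 1.50 Å for C1-H8 and 1.42 Å for C8-H8 at the transition state. On the carbon-carbon distance: the forecast of 2.15 Å for C9-C8 was 0.15 Å too long, which counts as a hit. On the breaking bond to hydrogen: the forecast of 1.35 Å for C8-H8 was 0.07 Å too short, which counts as a hit.

B: Where does H8 stand between its two carbons?

A: C8-H8 at the transition state, 1.42 Å, is shorter than C1-H8, 1.50 Å.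

B: Lengths of different kinds of bond are awkward to set side by side. Is there another yardstick?

A: Bond orders; by bond order is meant the Wiberg bond order in the IAO basis, by charge the IAO charge, at B3LYP-D3(BJ)/def2-SVP on the data set's geometries. On the hydrogen transfer: C8-H8 has made 46% of its change in bond order at the transition state, and C1-H8 has made 46% of its change in bond order. On the ring closure: C9-C8 has made 34% of its change in bond order.

B: What of the comparison between transfer and closure?

A: On these two bonds: the blind forecast that C8-H8 would be further along than C9-C8 at the transition state has the numbers leaning in its favour: they put C8-H8 ahead, though not by enough on every measure for a firm call.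

B: And the bond between C1 and N4?

A: The calculation finds a bond order of 1.05 for C1-N4 at the transition state.

B: Is H8 hydride-like in charge at that point?

A: The calculation puts a charge of 0.09 e on H8, beside a charge of 0.01 e on C1. H8 is slightly positive, so the guess that it would be hydride-like does not hold as far as its charge goes.

B: Where does the saddle point lie as a whole?

A: On average the three forming and breaking bonds stand at 42% of their change in bond order, and the saddle point is central.

B: Now the energies. Under which convention?

A: Here the level is B3LYP-D3/TZVP in the gas phase and the energies are given in electronic energy, unless something else is named; a barrier is counted from the reactant as the data set optimised it on its own. The energies are the RGD1 data set's own, at B3LYP-D3/TZVP; the set assigned the saddle point to this reaction with a trained classifier and reports no path followed from it at a DFT level; bond orders and charges are ours, at B3LYP-D3(BJ)/def2-SVP on the data set's geometries.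

B: How high is the climb?

A: The calculation gives a 50.9 kcal/mol barrier in electronic energy at B3LYP-D3/TZVP in the gas phase (above the reactant as the data set optimised it on its own). On that height: the blind forecast of 35.0 kcal/mol for the barrier in electronic energy at B3LYP-D3/TZVP in the gas phase (above the reactant as the data set optimised it on its own) was 15.9 kcal/mol too low.

B: How do the two sides compare?

A: The calculation gives a reaction energy of -30.4 kcal/mol in electronic energy at B3LYP-D3/TZVP in the gas phase (between the molecules of the two sides, each as the data set optimised it on its own).

B: And the way back, opening the ring again?

A: For that the calculation has a reverse barrier in electronic energy at B3LYP-D3/TZVP in the gas phase (above the product as the data set optimised it on its own) that comes to 81.3 kcal/mol.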